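Reading `C[CH:5]([OH:6])[C:7](N)=[O:4]>>C[CH:5]1[O:4][C:7]1(N)[OH:6]` as drawn: C5 carries a methyl group, one hydrogen and the hydroxyl oxygen O6, and right next to it stands C7, the carbonyl carbon of a primary amide, with O4 as its double-bonded oxygen and an amino group as its third substituent. Two carbon-oxygen bonds form, a carbon-oxygen bond breaks and a carbon-oxygen double bond becomes a single bond: this step and the other members of its class, steps that start from one molecule, taken from two public data sets and computed anew, share this pattern of bonds. Membership goes by the changing bonds and by which of them share an atom, not by what else the molecule bears; the largest member has 10 non-hydrogen atoms.

The reactant is one open-chain molecule of six non-hydrogen atoms: three carbons in a chain, two oxygens and one nitrogen. C5 and C7 are directly bonded, and each carries one of the two oxygens. O6 takes its hydrogen from C5 over to C7: C5-O6 breaks and C7-O6 forms. O4 takes up a bond to C5: C5-O4 forms, and C7-O4 drops to a single bond. At the saddle point the reacting atoms C5, O6, C7 and O4 make up a ring of four atoms. New in the product is a three-membered ring of C5, O4 and C7, an epoxide. C5 now bears the ring oxygen O4, the methyl group and one hydrogen, and C7 bears O4, the hydroxyl oxygen O6 and the amino group.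

B3LYP-D3(BJ)/def2-SVP, gas phase, for energies, geometries and harmonic frequencies alike; in this class one molecule passes through the saddle point, and both barriers count from the minimum at the reactant end of the path. A barrier with zero-point energy is the electronic barrier plus the change in the energy that vibrations retain at absolute zero. This step has an electronic barrier of 84.1 kcal/mol; with zero-point energy it stands at 80.9 kcal/mol: a correction of -3.2 kcal/mol. Counted over 65 of the class's steps, the correction has a median of -1.8 kcal/mol; the middle four fifths reach from -3.2 kcal/mol to -1.1 kcal/mol; the step told here lies at the lower end of that range. On a further step of the class take 1.8 kcal/mol off the electronic barrier and keep a margin of 1.4 kcal/mol: that held in at least four of five counted steps. For this step the median correction gives 82.3 kcal/mol, the computed barrier 80.9 kcal/mol: a gap of 1.4 kcal/mol, inside the margin.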